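The starting material `CO[C:9]1=[C:2](OC)[C@@H:7](c2ccoc2)[C:5]1=O` is a four-membered carbon ring with a carbonyl group in it. The two alkene carbons, C9 and C2, each carry a methoxy group. C7 is next to C2 and holds one hydrogen and a furan ring. C5 is the carbonyl carbon, bonded to both C9 and C7.

Now the other side of the arrow: in `CO[C:9](/[C:2](OC)=[CH:7]/c1ccoc1)=[C:5]=O` the four-membered ring is open. C5 is the middle carbon of a ketene, and C7, still holding its furan ring, is doubly bonded to C2. The methoxy groups stay where they were. Reading across the arrow, C5-C7 breaks. C5-C9 rises to a double bond, C2-C7 rises to a double bond, and C9-C2 drops to a single bond.

As drawn, from left to right, this step is an electrocyclic ring opening of a cyclobutenone to a vinylketene.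

How long is the breaking bond at the saddle point? Do the other ring bonds keep pace with it? Is the saddle point close to the ring or close to the ketene? Which end of the breaking bond takes up electrons? How high is the climb, and where does the step end?

Start with the length. The calculated path opens with C5-C7 measuring 1.58 Å at the reactant end of the path, and the saddle point has C5-C7 measuring 2.23 Å at the transition state.

Bond orders are Wiberg bond orders in the IAO basis and charges are IAO charges, at B3LYP-D3(BJ)/def2-SVP. How far has the breaking bond gone by then, and where do its neighbours stand? C5-C7 stands at 65% of its change in bond order at the transition state, with a bond order of 0.34 for C5-C7. Elsewhere in the opening ring the saddle point shows a bond order of 1.33 for C5-C9, a bond order of 1.26 for C2-C7 and a bond order of 1.26 for C9-C2.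

Where does that put the saddle point on the road from ring to ketene? The saddle point is late, and along the path the bonds change in one stage.

Next, the electrons in the breaking bond. The carbonyl end shows a charge of 0.33 e on C5 at the reactant end of the path and a charge of 0.33 e on C5 at the transition state. The end bearing the furan ring shows a charge of -0.16 e on C7 at the reactant end of the path and a charge of -0.23 e on C7 at the transition state.

Now for what a synthetic chemist asks about in the end, the height of the climb. Unless something else is named, an energy here is a free energy (harmonic, 1 M) at ωB97M-V/def2-TZVP on geometries from B3LYP-D3(BJ)/def2-SVP in the gas phase, and a barrier is counted from the minimum at the reactant end of the path. For this ring opening the calculation arrives at a barrier in free energy (harmonic, 1 M) above the minimum at the reactant end of the path at ωB97M-V/def2-TZVP//B3LYP-D3(BJ)/def2-SVP in the gas phase that comes to 27.0 kcal/mol.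

Does a solvent model move that climb? Going from the gas phase to the SMD (solvation model based on density) continuum model of acetonitrile at B3LYP-D3(BJ)/def2-SVP, in electronic energy, raises the barrier, counted from the minimum at the reactant end of the path, by 1.6 kcal/mol. For the second solvent, going from the gas phase to the SMD (solvation model based on density) continuum model of toluene at B3LYP-D3(BJ)/def2-SVP, in electronic energy, raises the barrier, counted from the minimum at the reactant end of the path, by 1.2 kcal/mol.

Where does the step end? The ketene side of the arrow comes with a reaction energy in free energy (harmonic, 1 M) between the minima at the two ends of the path at ωB97M-V/def2-TZVP//B3LYP-D3(BJ)/def2-SVP in the gas phase that comes to 15.1 kcal/mol.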